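Let us stand at the reactant end of the path, where the ring is still whole, and write the step down: `Clc1ccccc1-c1ccc([C:5]2=[CH:9][C:1](=[O:6])[C:4](=[O:10])[O:2]2)cc1>>Clc1ccccc1-c1ccc([C:5]([CH:9]=[C:1]=[O:6])=[O:2])cc1.[C-:4]#[O+:10]`. The step drawn here, read from left to right, is a loss of carbon monoxide from a furan-2,3-dione to an alpha-oxoketene.

What do you see on the left? You see a five-membered ring made of C5, C9, C1, C4 and O2: four carbons and one oxygen. C5 and C9 share the ring's double bond. C1 carries the carbonyl oxygen O6, C4 carries the carbonyl oxygen O10, and C1 and C4 are bonded directly to each other. C4 is also joined to the ring oxygen O2, and O2 is joined back to C5, which closes the ring. Outside the ring, C5 bears a benzene ring, and at the para position of that ring stands a second benzene ring with a chlorine ortho to the link between them.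

And what do you see on the right? The ring is gone. C4 stands apart with O10 as carbon monoxide, and an open chain remains. Which bonds must go? Two break as drawn, O2-C4 and C4-C1, and both belong to C4. Now read the chain. O2 is a ketone oxygen on C5, so O2-C5 rises to a double bond. C9-C5 drops to a single bond, and C1-C9 rises to a double bond, which gives the ketene unit. In the carbon monoxide, C4-O10 rises to a triple bond.

Now we walk along the path, and you need two conventions for that. Unless something else is named, an energy here is an electronic energy at B3LYP-D3(BJ)/def2-SVP in the gas phase, and a barrier is counted from the minimum at the reactant end of the path. Bond orders are Wiberg bond orders in the IAO basis.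

Keep your eye on C4. On this atom, with O2-C4 and C4-C1 in view, 3% into the stretch of the path in which the bonds change, the electronic energy at B3LYP-D3(BJ)/def2-SVP in the gas phase stands at 6.3 kcal/mol above the minimum at the reactant end of the path; O2-C4 is 1.49 Å long (bond order 0.86), C4-C1 is 1.63 Å long (0.83).

Where does the transition state lie for O2-C4 and C4-C1? The transition state comes at 49% of the stretch of the path in which the bonds change. How far have O2-C4 and C4-C1 come there? Judged by how far the bond changes have come, the transition state is late. Which of the two is further along? O2-C4 is further along than C4-C1 at the transition state.

How high is the climb to break O2-C4 and C4-C1? The calculation finds a barrier in electronic energy above the minimum at the reactant end of the path at B3LYP-D3(BJ)/def2-SVP in the gas phase that comes to 28.6 kcal/mol. Right beside it stands a barrier in electronic energy above the minimum at the reactant end of the path at ωB97M-V/def2-TZVP//B3LYP-D3(BJ)/def2-SVP in the gas phase that comes to 28.3 kcal/mol.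

Do O2-C4 and C4-C1 change together or one after the other? Along the path O2-C4 changes before C4-C1. In figures, O2-C4 reaches half of its change at 27% of the stretch of the path in which the bonds change, and C4-C1 reaches half of its change at 43% of that stretch. Along the path the bonds change in one stage.

Now return to C4 and look at O2-C4 and C4-C1 once more: 99% into the stretch of the path in which the bonds change, the electronic energy at B3LYP-D3(BJ)/def2-SVP in the gas phase stands at 23.7 kcal/mol above the minimum at the reactant end of the path; O2-C4 is 2.48 Å long (bond order 0.07), C4-C1 is 2.71 Å long (0.05). The point at 99% of that stretch is not the path's end: its energy stands 4.2 kcal/mol above the minimum at the product end of the path. For the step as drawn, the calculation has a reaction energy in electronic energy between the minima at the two ends of the path at B3LYP-D3(BJ)/def2-SVP in the gas phase that comes to 19.5 kcal/mol.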